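The step as drawn is `C[CH:9]=[N+:7]=[N-:5].CCO[C:8](C)=[CH2:1]>>CCO[C@:8]1(C)[C@H:9](C)[N:7]=[N:5][CH2:1]1`. C9 carries a methyl group and a hydrogen and is bonded to N7, which is bonded to the terminal N5. On the other molecule, C8 carries an ethoxy group and a methyl group, while C1 is a bare methylene end. C9-C8 and N5-C1 form, so a ring of five atoms closes through C8, C9, N7, N5 and C1. C9-N7 drops to a single bond, and C8-C1 drops to a single bond as well. In the product, C8 bears the ethoxy group and the methyl group beside its two ring neighbours. As drawn, from left to right, this step is a 1,3-dipolar cycloaddition of a diazo compound to an alkene.

From the structures one would expect C9 to be the nucleophilic end of the dipole. The ethoxy group should push electron density toward C1, which would leave C8 as the electrophilic end. The forecaster reasoned that the alkene and the dipole were both electron-rich and judged the frontier orbital gap to be not especially small. Forming a quaternary centre at C8 against a C9 that carries a methyl group should add to the cost. Both points should push the barrier up.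

The height of that barrier is the next question. What follows is electronic energy at ωB97M-V/def2-TZVP on geometries from B3LYP-D3(BJ)/def2-SVP in the gas phase, with each barrier counted from the separated molecules, wherever nothing else is named. The calculation arrives at a barrier that comes to 21.0 kcal/mol above the separated molecules, in electronic energy at ωB97M-V/def2-TZVP//B3LYP-D3(BJ)/def2-SVP in the gas phase. On the height of the climb, the blind forecast of 22.0 kcal/mol for the barrier in electronic energy above the separated molecules at ωB97M-V/def2-TZVP//B3LYP-D3(BJ)/def2-SVP in the gas phase came out 1.0 kcal/mol too high, which counts as a hit.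

The same saddle point can be quoted in other kinds of energy. Zero-point energy comes next, with a barrier that comes to 22.4 kcal/mol above the separated molecules, in electronic energy with zero-point energy at ωB97M-V/def2-TZVP//B3LYP-D3(BJ)/def2-SVP in the gas phase. Enthalpy brings a barrier that comes to 21.5 kcal/mol above the separated molecules, in enthalpy at ωB97M-V/def2-TZVP//B3LYP-D3(BJ)/def2-SVP in the gas phase. The free energy of activation is the difference in Gibbs free energy between the saddle point and the separated reactants at a stated temperature and standard state. The harmonic treatment gives a barrier that comes to 35.6 kcal/mol above the separated molecules, in free energy (harmonic, 1 atm) at ωB97M-V/def2-TZVP//B3LYP-D3(BJ)/def2-SVP in the gas phase. Treating the low modes after Grimme gives a barrier that comes to 35.9 kcal/mol above the separated molecules, in free energy (low modes after Grimme, 1 atm) at ωB97M-V/def2-TZVP//B3LYP-D3(BJ)/def2-SVP in the gas phase. A change of standard state gives a barrier that comes to 33.7 kcal/mol above the separated molecules, in free energy (harmonic, 1 M) at ωB97M-V/def2-TZVP//B3LYP-D3(BJ)/def2-SVP in the gas phase, and with the low modes after Grimme a barrier that comes to 34.0 kcal/mol above the separated molecules, in free energy (low modes after Grimme, 1 M) at ωB97M-V/def2-TZVP//B3LYP-D3(BJ)/def2-SVP in the gas phase.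

The geometries can also stay fixed while the level of theory varies. The barrier in electronic energy above the separated molecules in the gas phase, always with the saddle point and the minima on both sides as optimised at B3LYP-D3(BJ)/def2-SVP, comes to 17.0 kcal/mol at B3LYP-D3(BJ)/def2-SVP, 19.5 kcal/mol at M06-2X/6-311+G(d,p), 16.7 kcal/mol at PBE0-D3(BJ)/def2-SVP, 23.0 kcal/mol at ωB97X-D/def2-TZVP and 21.0 kcal/mol at ωB97M-V/def2-TZVP. Set against the geometry's own level, going from B3LYP-D3(BJ)/def2-SVP to M06-2X/6-311+G(d,p)//B3LYP-D3(BJ)/def2-SVP, in electronic energy in the gas phase, raises the barrier, counted from the separated molecules, by 2.5 kcal/mol. In the same comparison, going from B3LYP-D3(BJ)/def2-SVP to ωB97X-D/def2-TZVP//B3LYP-D3(BJ)/def2-SVP, in electronic energy in the gas phase, raises the barrier, counted from the separated molecules, by 6.0 kcal/mol, while going from B3LYP-D3(BJ)/def2-SVP to PBE0-D3(BJ)/def2-SVP//B3LYP-D3(BJ)/def2-SVP, in electronic energy in the gas phase, moves the barrier, counted from the separated molecules, by 0.3 kcal/mol: the two values count as about the same.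

Before the numbers on the product, a word on what was anticipated for it. The forecaster reasoned that two pi bonds were exchanged for two sigma bonds and that the diazo group gave up its charge separation, so the step should release energy. Some stabilisation of the enol ether would be lost in exchange.

The step leads to the ring `CCO[C@@]1(C)CN=N[C@H]1C`. The path ends with a reaction energy that comes to -30.0 kcal/mol between the minima at the two ends of the path, in electronic energy at ωB97M-V/def2-TZVP//B3LYP-D3(BJ)/def2-SVP in the gas phase. The separated molecules give a reaction energy that comes to -34.2 kcal/mol between the separate, relaxed molecules of the two sides, in electronic energy at ωB97M-V/def2-TZVP//B3LYP-D3(BJ)/def2-SVP in the gas phase. The blind forecast of -31.0 kcal/mol for the reaction energy in electronic energy between the separate, relaxed molecules of the two sides at ωB97M-V/def2-TZVP//B3LYP-D3(BJ)/def2-SVP in the gas phase came out 3.2 kcal/mol too high.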